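`[H]/N=[CH:7]\[CH2:9][CH:4](N)[O:6]C`

Let us put the bond changes on the whiteboard. C7-O6 forms. C9-C7 breaks, and C4-O6 breaks as well. C4-C9 rises to a double bond. That is all the bookkeeping, and we can read it straight off `[H]/N=[CH:7]\[CH2:9][CH:4](N)[O:6]C>>N[CH:4]=[CH2:9].[H]/N=[CH:7]\[O:6]C`.

Now the molecule itself. In `[H]/N=[CH:7]\[CH2:9][CH:4](N)[O:6]C` the imine carbon C7 is joined to the methylene carbon C9, and C9 is joined to C4, which carries both an amino group and the methoxy oxygen O6. The methoxy group is handed from C4 to C7, and the chain comes apart between C7 and C9. What we are left with is `[CH2:9]=[CH:4]N`, built from C4 and C9, and `[H]/N=[CH:7]\[O:6]C`, in which O6 now sits on C7.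

At the saddle point the reacting atoms C7, C9, C4 and O6 form a ring of four atoms. The saddle point and the minima on both sides of it were optimised at B3LYP-D3(BJ)/def2-SVP, and every other level we look at is a single point on those geometries.

So here are our questions. How high is the barrier for this exchange at the geometry's own level? What do the other two levels make of the same saddle point? And what does the reaction energy look like at each of them?

One word on conventions: what follows is electronic energy at B3LYP-D3(BJ)/def2-SVP in the gas phase wherever nothing else is named, with each barrier counted from the minimum at the reactant end of the path.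

For the barriers we take the levels one after another: on the geometries optimised at B3LYP-D3(BJ)/def2-SVP, the saddle point's and those of the minima on both sides, the barrier in electronic energy above the minimum at the reactant end of the path in the gas phase comes to 59.0 kcal/mol at B3LYP-D3(BJ)/def2-SVP, 65.5 kcal/mol at M06-2X/def2-TZVP and 64.6 kcal/mol at ωB97M-V/def2-TZVP.

Next the two ends of the path. At the geometry's own level we have a reaction energy in electronic energy between the minima at the two ends of the path at B3LYP-D3(BJ)/def2-SVP in the gas phase that comes to 6.0 kcal/mol. The second level on our board yields a reaction energy in electronic energy between the minima at the two ends of the path at M06-2X/def2-TZVP//B3LYP-D3(BJ)/def2-SVP in the gas phase that comes to 8.1 kcal/mol. With the third we find a reaction energy in electronic energy between the minima at the two ends of the path at ωB97M-V/def2-TZVP//B3LYP-D3(BJ)/def2-SVP in the gas phase that comes to 8.7 kcal/mol.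

That leaves the shifts of the barrier against the geometry's own level, in the same order. To begin, in electronic energy in the gas phase, the change from B3LYP-D3(BJ)/def2-SVP to M06-2X/def2-TZVP//B3LYP-D3(BJ)/def2-SVP raises the barrier, counted from the minimum at the reactant end of the path, by 6.5 kcal/mol. Then, in electronic energy in the gas phase, the change from B3LYP-D3(BJ)/def2-SVP to ωB97M-V/def2-TZVP//B3LYP-D3(BJ)/def2-SVP raises the barrier, counted from the minimum at the reactant end of the path, by 5.6 kcal/mol.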